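The bonds to make and to break can be read from the labelled reaction `C[C:2](Cl)=[C:5]=O.CC(C)C=[C:9]=[O:7]>>CC(C)/C=[C:9]1/[C@@:2](C)(Cl)[C:5](=O)[O:7]1`. As drawn, from left to right, this step is a [2+2] cycloaddition of two ketenes to a 4-alkylidene beta-lactone (the diketene type). The left side holds two ketenes. In one, C2 carries a methyl group and a chlorine atom and is double-bonded to C5, which is double-bonded to an unlabelled oxygen. In the other, C9 is double-bonded to O7 and also to a carbon that bears a hydrogen and an isopropyl group. The right side holds one molecule, built on a four-membered ring that runs C2, C5, O7, C9 and back to C2. Two new bonds join the ketenes: C2-C9 forms between the carbon with the methyl group and the carbon that holds O7, and C5-O7 forms between the other ketene's carbonyl carbon and O7. No bond breaks outright, while C2-C5 drops to a single bond and C9-O7 drops to a single bond. In the product, C2 bears the methyl group, the chlorine atom, C5 and C9, and is drawn with a single defined configuration. C5 is the lactone carbonyl carbon, and O7 is the ring oxygen. C9 carries the double bond out of the ring to the carbon with the isopropyl group, and that double bond is drawn with a defined geometry. All energies are electronic energies in the gas phase; the geometries come from B3LYP-D3(BJ)/def2-SVP and stay the same at both levels; a reaction energy is the difference between the separate, relaxed molecules of the two sides. This step's reaction energy is -35.6 kcal/mol at B3LYP-D3(BJ)/def2-SVP and -29.3 kcal/mol at B3LYP-D3(BJ)/def2-TZVP: the reaction energy shifts by +6.3 kcal/mol. For this class (134 counted steps), the shift has a median of +6.4 kcal/mol, eight of ten from +5.9 kcal/mol to +7.2 kcal/mol; this step is among those counted and lies inside that span. For a further step of this class, the estimate of the reaction energy at B3LYP-D3(BJ)/def2-TZVP is the value at B3LYP-D3(BJ)/def2-SVP plus 6.4 kcal/mol, allowing 0.8 kcal/mol (how far the span above reaches from its median); the margin tells how well the one level can stand in for the other in this class, not how accurate either is. Worked on this step, -35.6 kcal/mol plus 6.4 kcal/mol makes -29.2 kcal/mol, where B3LYP-D3(BJ)/def2-TZVP gives -29.3 kcal/mol, a gap of 0.1 kcal/mol, inside the margin. With the geometries unchanged, a better level, ωB97M-V/def2-TZVP, gives this step a reaction energy of -36.1 kcal/mol.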